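`C1CCC(/[CH:5]=[CH:9]/[CH2:4][SiH3:7])C1`

I start with what stays the same. Both reactions carry a silyl group, Si7, on C4 of a three-carbon chain, and the double bond of that chain lies between C9 and C5. Both do the same thing with it. I write the cyclopentyl case out: `C1CCC(/[CH:5]=[CH:9]/[CH2:4][SiH3:7])C1>>C1CCC([C@@H:5]([SiH3:7])[CH:9]=[CH2:4])C1`. The other reactant is `FC(F)(F)c1ccc(/[CH:5]=[CH:9]/[CH2:4][SiH3:7])cc1`. Si7 walks from one end of the chain to the other. Si7-C5 forms. Si7-C4 breaks. C4-C9 rises to a double bond, and C9-C5 drops to a single bond. I hold those four changes in mind.

What differs is one group, the one on C5. One member has cyclopentyl there, the other 4-(trifluoromethyl)phenyl. C5 gains a bond in this step. The varied group sits directly on a reacting atom.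

That gives me my questions. What happens to the barrier? What happens at Si7-C5, the bond that forms at the substituted carbon? What happens at Si7-C4, at the other end of the chain? Where does the step end?

Energies need a convention, and I fix it here: the level is ωB97M-V/def2-TZVP//B3LYP-D3(BJ)/def2-SVP in the gas phase and the energies are given in electronic energy, unless something else is named; a barrier is counted from the reactant at its lowest located minimum. In the calculation, from the 4-(trifluoromethyl)phenyl member to the cyclopentyl member the barrier in electronic energy above the reactant at its lowest located minimum at ωB97M-V/def2-TZVP//B3LYP-D3(BJ)/def2-SVP in the gas phase goes up by 2.0 kcal/mol, from 46.8 kcal/mol to 48.8 kcal/mol.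

Now I go to the two transition states. I begin at C5, where the group sits, with the bond that forms there. Si7-C5 at the transition state of the cyclopentyl member, 2.31 Å, is shorter than that bond at the transition state of the 4-(trifluoromethyl)phenyl member, 2.35 Å. Length is one measure and bond order is another, and I need the convention for that too: bond orders are Wiberg bond orders in the IAO basis, at B3LYP-D3(BJ)/def2-SVP. The share of its change in bond order that Si7-C5 has made at the transition state of the 4-(trifluoromethyl)phenyl member, 26%, and that at the transition state of the cyclopentyl member, 28%, are about the same.

Now I cross to the other end of the chain, to the bond that breaks. Si7-C4 at the transition state of the 4-(trifluoromethyl)phenyl member, 2.43 Å, is longer than that bond at the transition state of the cyclopentyl member, 2.33 Å. The share of its change in bond order that Si7-C4 has made at the transition state of the 4-(trifluoromethyl)phenyl member, 80%, is larger than that at the transition state of the cyclopentyl member, 73%.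

I still need each member on its own. How do its two bonds compare? Si7-C4 is further along than Si7-C5 at the transition state of the 4-(trifluoromethyl)phenyl member. Si7-C5 at the transition state of the 4-(trifluoromethyl)phenyl member, 2.35 Å, is shorter than Si7-C4, 2.43 Å. I ask the same of the cyclopentyl member: at the transition state of the cyclopentyl member, Si7-C4 is further along than Si7-C5. Si7-C5 at the transition state of the cyclopentyl member, 2.31 Å, and Si7-C4, 2.33 Å, are about the same.

Where do the two saddle points stand on the path? The transition state is central in both members.

Then the end of the step, as computed: the reaction energy in electronic energy between the separate, relaxed molecules of the two sides at ωB97M-V/def2-TZVP//B3LYP-D3(BJ)/def2-SVP in the gas phase for the cyclopentyl member, 3.1 kcal/mol, is lower than that for the 4-(trifluoromethyl)phenyl member, 4.5 kcal/mol.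

Does the barrier go with the Si7-C4 distance at the transition state in this pair?

In this pair the lower barrier in electronic energy above the reactant at its lowest located minimum at ωB97M-V/def2-TZVP//B3LYP-D3(BJ)/def2-SVP in the gas phase goes with the longer Si7-C4 distance at the transition state.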